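Start with what the forecaster could see, and what not. It had the two drawn structures, the list of the bonds that change, and the method to be used; it had no number from the calculation. You are in the same position for the next few minutes, so look at the reactant with me: `[H]/[N:3]=[CH:2]/[CH:4]1C(C)(N)N[C:9]1=O`. There is a ring of four atoms in it, a lactam, and C4 and C9 are neighbours in that ring. C9 is the carbonyl carbon. C4 carries, outside the ring, an imine arm made of C2 and N3.

Now the product: `CC1(N)N[C:9](=O)[NH:3][CH:2]=[CH:4]1`. What has happened? The ring now counts six atoms, and C2 and N3 have become members of it. To get there, N3-C9 forms and C9-C4 breaks. The drawing also shows that C4-C2 rises to a double bond and that N3-C2 drops to a single bond. The carbonyl carbon therefore moves from a carbon to a nitrogen, along the three atoms C4, C2 and N3. Which atoms make up the reacting ring? C9, C4, C2 and N3, a ring of four atoms at the transition state.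

How did the forecaster reason from there? The forecaster pictured the lone pair of N3 attacking the carbonyl carbon while the bond to C4 departs. It reasoned that the small ring weakens the bond to be broken and that the ring keeps the nitrogen close to the carbonyl carbon. The forecaster thought that negative charge growing on C4 would spread into the imine arm. All this should ease the step, in the forecaster's view. Against it, the forecaster argued that giving up a carbon-carbon bond while making a carbon-nitrogen bond in a constrained frame would still cost energy, and that the barrier should reflect this. For the geometry, it expected the breaking bond to be clearly stretched and the forming bond to be partly made. The forecaster judged that both bonds would be about equally developed, so it expected a central transition state although it thought the step would release energy.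

Now to the calculation, geometry first. Where does the nitrogen stand at the saddle point? The optimised structure has an N3-C9 distance of 1.92 Å at the transition state, against an N3-C9 distance of 1.39 Å at the product end of the path. On this contact, the blind forecast of 1.90 Å for N3-C9 at the transition state was 0.02 Å too short, which counts as a hit. And the bond that has to go? It starts from a C9-C4 distance of 1.56 Å at the reactant end of the path, and the saddle point shows a C9-C4 distance of 2.12 Å at the transition state. The forecast of 2.10 Å for C9-C4 was 0.02 Å too short, which counts as a hit. The motion across the top comes with a single imaginary frequency of 633i cm-1.

Lengths are one way of asking how far a bond has come; bond orders are another. A word on definitions before you read them: the bond orders are of Wiberg's kind, in the IAO basis and the charges are IAO charges, at B3LYP-D3(BJ)/def2-SVP. The calculation finds an N3-C9 bond order of 0.42 at the transition state and a C9-C4 bond order of 0.39. The imine arm takes part as well, with a C4-C2 bond order of 1.23 and an N3-C2 bond order of 1.70. Counted as progress, N3-C9 stands at 38% of its change in bond order, and C9-C4 stands at 57% of its change in bond order. Averaged, the two forming and breaking bonds have made 48% of their change in bond order on average. Concerning the place of the saddle point on the way from reactant to product, the blind forecast that the transition state would be central holds: this is a central transition state. You can also ask about the shape of the whole path: along the path the bonds change in one stage.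

That leaves the energies. The convention comes once, here: unless something else is named, an energy here is an electronic energy at ωB97M-V/def2-TZVP on geometries from B3LYP-D3(BJ)/def2-SVP in the gas phase, and a barrier is counted from the minimum at the reactant end of the path. What lies at the far end? The ring expansion has a reaction energy in electronic energy between the minima at the two ends of the path at ωB97M-V/def2-TZVP//B3LYP-D3(BJ)/def2-SVP in the gas phase that comes to -29.5 kcal/mol. How high is the pass in between? For this acyl shift the computed profile has a 49.7 kcal/mol barrier in electronic energy above the minimum at the reactant end of the path at ωB97M-V/def2-TZVP//B3LYP-D3(BJ)/def2-SVP in the gas phase. As to that height, the blind forecast of 32.0 kcal/mol for the barrier in electronic energy above the minimum at the reactant end of the path at ωB97M-V/def2-TZVP//B3LYP-D3(BJ)/def2-SVP in the gas phase was 17.7 kcal/mol too low.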